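`O=[N+]([O-])c1ccc([C:4]#[CH:6])cc1.C1CO[BH:8]O1`

Note to self, reading the drawing from the reacting atoms outward. C6 is the end carbon of the alkyne and carries one hydrogen; its triple-bond partner C4 carries a benzene ring, and a nitro group sits on that ring para to C4. B8 in the other molecule carries H8 and two oxygens. The step as drawn: `O=[N+]([O-])c1ccc([C:4]#[CH:6])cc1.C1CO[BH:8]O1>>O=[N+]([O-])c1ccc(/[CH:4]=[CH:6]/[B:8]2OCCO2)cc1`. As drawn, from left to right, this step is a hydroboration of an alkyne by a free monomeric borane, boron and hydrogen adding to one side over four centres.

Left side, two molecules: the nitrophenyl alkyne and a cyclic borane. The borane's ring has five members, boron, two oxygens and two carbons, and the two carbons form an ethylene bridge between the oxygens. Right side, one molecule: an alkene with the nitrophenyl ring on one alkene carbon and the boron ring on the other. Two bonds are new on the product side, C6-B8 and C4-H8. One is gone, B8-H8: H8 passes from boron to C4. The carbon-carbon link C6-C4 is a triple bond on the left and a double bond on the right. In the product, C6 carries B8 and its original hydrogen, while C4 carries the former H8 and the benzene ring. B8 has C6 in the place of H8, beside its two oxygens. The drawing puts the nitrophenyl ring and the boron ring trans across the double bond, which places H8 and B8 cis.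

Electronic energies in the gas phase are used throughout; by reaction energy is meant the difference between the separate, relaxed molecules of the two sides; the two levels differ in how the energy is computed, not in the structures: the geometries are those of B3LYP-D3(BJ)/def2-SVP. At B3LYP-D3(BJ)/def2-SVP this step's reaction energy is -54.7 kcal/mol; at ωB97M-V/def2-TZVP it is -50.8 kcal/mol; the shift is +3.9 kcal/mol. For this class (155 counted steps), the same change of level shifts the reaction energy by +3.7 kcal/mol in the median, by +2.9 kcal/mol to +4.3 kcal/mol in eight of ten; among those counted, this step lies inside that span. For a further step in this class, add 3.7 kcal/mol to its reaction energy at B3LYP-D3(BJ)/def2-SVP to estimate the one at ωB97M-V/def2-TZVP, give or take 0.8 kcal/mol, as far as that span reaches from the median; what the margin covers is the shift's spread among the counted steps, not the error of either level. This step by the rule: -54.7 kcal/mol plus 3.7 kcal/mol comes to -51.0 kcal/mol; the value computed at ωB97M-V/def2-TZVP is -50.8 kcal/mol, a gap of 0.2 kcal/mol, inside the margin; without the median shift the two values lie 3.9 kcal/mol apart.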